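The forecaster thought at once of a bimolecular substitution at a secondary carbon when shown `[SH-:2].CC[CH:7](CC)[Br:9]>>CC[CH:7](CC)[SH:2].[Br-:9]`. As drawn, the anion `[SH-:2]` meets the bromide `CC[CH:7]([Br:9])CC`, whose carbon C7 bears two ethyl groups, one hydrogen and Br9. S2-C7 forms and C7-Br9 breaks, and the products are `CCC(S)CC` and `[Br-]`.

The forecaster pictured the anion approaching C7 from the side opposite the bromine. It reasoned that the two ethyl groups on C7 would make this approach less open than at a primary carbon, and that the barrier should therefore sit somewhat above that of a primary case. The forecaster judged the leaving group to be a good one and the sulfur anion to be a soft and polarizable nucleophile. It reasoned that a polar aprotic continuum would leave the anion reactive, so that the barrier should stay moderate. On geometry, the forecaster expected both changing bonds to be stretched beyond their usual lengths at the saddle point, and by its final line it guessed the same length for both. The forecaster argued that a strong nucleophile and a release of energy should keep the saddle point from lying late, and it expected both partial bonds to be developed to a like degree. Its guess for the position of the transition state on the path was central.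

Names are needed before the computed results: partner A is `[SH-:2]`, which bears S2, and partner B is `CC[CH:7]([Br:9])CC`, which bears C7 and Br9. The geometry comes first. In the bromide at the start, the optimised structure has C7-Br9 measuring 2.03 Å at the reactant end of the path. At the saddle point the calculation finds C7-Br9 measuring 2.59 Å at the transition state. The forecast of 2.45 Å for C7-Br9 came out 0.14 Å too short, which counts as a hit. The new bond is the next to ask about. The same structure shows S2-C7 measuring 2.88 Å, to be set beside S2-C7 measuring 1.86 Å at the product end of the path. For this contact, the blind forecast of 2.45 Å for S2-C7 at the transition state came out 0.43 Å too short. The three reacting atoms make an angle S2-C7-Br9 of 151° at the transition state.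

How far have the two bonds come at this point? A convention is needed for that question: the bond orders are of Wiberg's kind, in the IAO basis and the charges are IAO charges, at B3LYP-D3(BJ)/ma-def2-SVP (no p functions on hydrogen). Computed in this way, the saddle point has a bond order of 0.26 for S2-C7 at the transition state and a bond order of 0.42 for C7-Br9. Expressed as progress, S2-C7 stands at 26% of its change in bond order, and C7-Br9 stands at 54% of its change in bond order. The two partial bonds are thus less evenly developed than the forecaster expected, with S2-C7 lagging behind. On average the two forming and breaking bonds stand at 40% of their change in bond order. Regarding the place of the saddle point on the path, the blind forecast that the transition state would be central holds: the saddle point is central. The flow of charge between the two molecules belongs to the same analysis: partner A has given up 0.22 e of charge at the transition state.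

The energies remain. For everything that comes next, the level is ωB97M-V/def2-TZVP//B3LYP-D3(BJ)/ma-def2-SVP (no p functions on hydrogen) in a conductor-like polarizable continuum model of acetonitrile and the energies are given in electronic energy, unless something else is named; a barrier is counted from the separated molecules; the geometries were optimised in that medium too. The overall change is a reaction energy in electronic energy between the separate, relaxed molecules of the two sides at ωB97M-V/def2-TZVP//B3LYP-D3(BJ)/ma-def2-SVP (no p functions on hydrogen) in a conductor-like polarizable continuum model of acetonitrile that comes to -28.4 kcal/mol. What the climb is made of can be asked at the level of the geometry optimisation. There, the 0.0 kcal/mol of electronic energy to distort partner A, the 16.0 kcal/mol of electronic energy to distort partner B and the electronic interaction energy of -5.7 kcal/mol between them add up to the barrier of 10.3 kcal/mol in electronic energy above the separated molecules at B3LYP-D3(BJ)/ma-def2-SVP (no p functions on hydrogen) in a conductor-like polarizable continuum model of acetonitrile. With the single-point energies the climb to the saddle point comes out as a barrier in electronic energy above the separated molecules at ωB97M-V/def2-TZVP//B3LYP-D3(BJ)/ma-def2-SVP (no p functions on hydrogen) in a conductor-like polarizable continuum model of acetonitrile that comes to 13.1 kcal/mol. On that quantity, the blind forecast of 14.0 kcal/mol for the barrier in electronic energy above the separated molecules at ωB97M-V/def2-TZVP//B3LYP-D3(BJ)/ma-def2-SVP (no p functions on hydrogen) in a conductor-like polarizable continuum model of acetonitrile came out 0.9 kcal/mol too high, which counts as a hit.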